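Before anything else, look at what sits on the reacting atoms in the drawing: `Cl[C:4](=[CH2:7])[CH:2]=[O:5].C1CO[CH:3]=[CH:6]C1>>Cl[C:4]1=[CH:2][O:5][C@@H:6]2CCCO[C@@H:3]2[CH2:7]1`. The step drawn here, read from left to right, is a hetero-Diels-Alder reaction of a heterodiene with an alkene.

The left side holds two molecules. The first, `[CH2:7]=[C:4](Cl)[CH:2]=[O:5]`, is a three-carbon aldehyde. C2 is the aldehyde carbon, double-bonded to O5. Next to it, C4 carries the chlorine and a double bond out to C7, a bare methylene end. The second, `[CH:6]1=[CH:3]OCCC1`, is a dihydropyran, a ring of six atoms with one oxygen and the double bond C3-C6. The ring oxygen sits directly on C3, and a ring methylene sits on C6.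

The right side is one molecule, `Cl[C:4]1=[CH:2][O:5][C@@H:6]2CCCO[C@@H:3]2[CH2:7]1`. Two bonds are new on this side: C7-C3 joins the methylene end of the aldehyde to the carbon that bears the ring oxygen, and O5-C6 joins the aldehyde oxygen to the other alkene carbon. C2-O5, C7-C4 and C3-C6 are double on the left, and each drops to a single bond. C4-C2 is single on the left and rises to a double bond, and the chlorine on C4 now sits on that new double bond. The new ring of six atoms has O5 as its one oxygen and shares C3-C6 with the old ring. C3 and C6 are each drawn with a defined configuration in the product.

The two reaction energies told here are taken between the separate, relaxed molecules of the two sides, as the product side's energy less the reactant side's; the class is one in which two molecules become one; energies, geometries and harmonic frequencies alike come from B3LYP-D3(BJ)/def2-SVP, gas phase; 298.15 K, every species an ideal gas at 1 atm. A correction of +19.3 kcal/mol leads from this step's reaction energy of -31.3 kcal/mol in electronic energy to -12.0 kcal/mol in free energy. Two molecules end as one, so free motion has turned into vibration: the entropy term alone comes to +15.4 kcal/mol; beside the entropy term stands +3.9 kcal/mol of zero-point energy and thermal enthalpy. For the 22,021 computed steps of whatever class in which two molecules become one, the largest with 28 non-hydrogen atoms, around a median of +18.1 kcal/mol, four in five of the corrections lie from +16.1 kcal/mol to +19.7 kcal/mol; so a step of no known class is estimated by its electronic reaction energy plus 18.1 kcal/mol, with 2.0 kcal/mol as the margin. The margin is too narrow for some kinds of joining, though, whose correction is only about 15 kcal/mol. Within the class, over 174 counted steps, the correction has its median at +19.1 kcal/mol; +18.3 kcal/mol to +19.8 kcal/mol holds four of five; the step told here stands inside that range. The reaction energy in free energy of a further step of this class is estimated by its electronic reaction energy plus 19.1 kcal/mol, the margin being 0.8 kcal/mol, that range's farthest reach from its median; such a margin covers the correction alone and says nothing of how accurate either reaction energy is. On this step the coarser rule gives -13.2 kcal/mol against -12.0 kcal/mol computed: 1.2 kcal/mol apart, inside the coarser rule's margin of 2.0 kcal/mol. The class's rule yields -31.3 kcal/mol plus 19.1 kcal/mol, that is -12.2 kcal/mol, and leaves 0.2 kcal/mol to the computed -12.0 kcal/mol: inside the class's margin of 0.8 kcal/mol; here the class's rule comes nearer.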